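Start with what hangs on the reacting atoms. In `c1ccc([C:3]#[N+:5][CH2-:7])cc1` the carbon C3 carries a phenyl ring and is triple-bonded to N5, which bears the formal plus charge. N5 in turn holds the methylene carbon C7, which bears the formal minus charge and has two hydrogens and no other group. In `CS[C:9]#[CH:2]` the triple bond runs between C9, which carries the methylthio group, and C2, which carries one hydrogen. Each molecule offers a substituted end and an unsubstituted end: C3 and C7 on one side, C9 and C2 on the other.

Two rings can close from these ends, and the fork lies in how the ends pair up. On the substituted carbon at unsubstituted carbon path, drawn as `c1ccc([C:3]#[N+:5][CH2-:7])cc1.CS[C:9]#[CH:2]>>CS[C:9]1=[CH:2][C:3](c2ccccc2)=[N:5][CH2:7]1`, C3-C2 forms and C7-C9 forms, giving `CS[C:9]1=[CH:2][C:3](c2ccccc2)=[N:5][CH2:7]1`. On the substituted carbon at substituted carbon path, C3-C9 forms and C7-C2 forms, giving `CS[C:9]1=[CH:2][CH2:7][N:5]=[C:3]1c1ccccc1`. Each product is a five-membered ring holding one nitrogen, a carbon-nitrogen double bond and a carbon-carbon double bond. In the ring of the substituted carbon at substituted carbon path the phenyl-bearing carbon and the sulfur-bearing carbon are neighbours; in its rival the hydrogen-bearing carbon C2 lies between them.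

From the structures the forecaster expected C7 to be the nucleophilic end of its molecule and C3 the comparatively electrophilic end, which is probably mistaken, as the nucleophilic end of such a nitrile ylide is usually the nitrile carbon, here C3. The forecaster reasoned that the sulfur lone pair would push electron density onto C2 and that C9 would be the site best able to carry a developing charge. The forecaster argued that C7 should attack C2 and that C3 should then close onto C9. The forecaster judged that pairing C7 with C9 would be a mismatch, a mistake on the polarities it had assigned, by which a nucleophilic C7 would match C9 rather than the electron-rich C2. It thought that bringing the phenyl and methylthio groups together at C3-C9 would carry a penalty, but that this should not outweigh the electronic preference. The forecaster expected that the substituted carbon at substituted carbon path would have the lower barrier.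

The setting, unless another is named: electronic energy, ωB97M-V/def2-TZVP//B3LYP-D3(BJ)/def2-SVP, the gas phase, with a barrier measured from the separated molecules. The blind forecast that the substituted carbon at substituted carbon path would have the lower barrier does not hold: the barrier in electronic energy above the separated molecules at ωB97M-V/def2-TZVP//B3LYP-D3(BJ)/def2-SVP in the gas phase on the substituted carbon at unsubstituted carbon path, 5.3 kcal/mol, and that on the substituted carbon at substituted carbon path, 4.7 kcal/mol, are about the same.

Now to the saddle points themselves. The bond orders are of Wiberg's kind, in the IAO basis and the charges are IAO charges, at B3LYP-D3(BJ)/def2-SVP. In the optimised structure of one path, C7-C9 at the transition state of the substituted carbon at unsubstituted carbon path, 2.69 Å, is longer than C3-C2, 2.37 Å. The rival path pairs the ends the other way, and here C3-C9 at the transition state of the substituted carbon at substituted carbon path, 2.54 Å, is longer than C7-C2, 2.42 Å. On where the saddle points sit along the reaction coordinate, the transition state is early in both paths.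

Back at the barriers, set side by side, the barrier in electronic energy above the separated molecules at ωB97M-V/def2-TZVP//B3LYP-D3(BJ)/def2-SVP in the gas phase of the substituted carbon at substituted carbon path and that of the substituted carbon at unsubstituted carbon path lie 0.6 kcal/mol apart, which counts as about the same. The substituted carbon at substituted carbon path and the substituted carbon at unsubstituted carbon path lie too close to name a winner.

Charges can be compared atom by atom across the two transition states. At the phenyl-bearing carbon, the charge on C3 at the transition state of the substituted carbon at substituted carbon path, 0.02 e, is more negative than that at the transition state of the substituted carbon at unsubstituted carbon path, 0.05 e. At the methylene carbon, the charge on C7 at the transition state of the substituted carbon at unsubstituted carbon path, -0.26 e, is more negative than that at the transition state of the substituted carbon at substituted carbon path, -0.23 e. The alkyne carbons carry C2 with a charge of -0.26 e at the transition state of the substituted carbon at unsubstituted carbon path and C9 with a charge of -0.25 e. Their counterparts on the rival route carry C9 with a charge of -0.22 e at the transition state of the substituted carbon at substituted carbon path and C2 with a charge of -0.28 e.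

The two rings at the end of the paths can be set side by side as well: the reaction energy in electronic energy between the separate, relaxed molecules of the two sides at ωB97M-V/def2-TZVP//B3LYP-D3(BJ)/def2-SVP in the gas phase on the substituted carbon at substituted carbon path, -96.5 kcal/mol, is higher than that on the substituted carbon at unsubstituted carbon path, -99.6 kcal/mol. For comparison, the barrier in electronic energy above the separated molecules at B3LYP-D3(BJ)/def2-SVP in the gas phase on the substituted carbon at unsubstituted carbon path, 2.0 kcal/mol, and that on the substituted carbon at substituted carbon path, 1.5 kcal/mol, are about the same.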